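How high is the barrier of the step `COC(OC)[C:9](=[CH2:2])[CH2:1][O:8][C:5](OC)=[S:3]>>COC(OC)[C:9]([CH2:2][S:3][C:5](OC)=[O:8])=[CH2:1]`, and how does the number change with its starting point and the level of theory?

C9 carries a carbon bearing two methoxy groups. C9 is double-bonded to the methylene C2 and single-bonded to the methylene C1. C1 holds O8, and O8 is joined to C5. C5 bears a methoxy group and the doubly bonded sulfur S3.

As drawn, from left to right, this step is a concerted [3,3] rearrangement of an O-allylic thiono compound to the S-allylic thiolo compound.

S3-C2 forms and O8-C1 breaks in the same step. C5-O8 rises to a double bond and S3-C5 drops to a single bond. C1-C9 rises to a double bond and C9-C2 drops to a single bond. The reacting atoms form a ring of six atoms, and at the saddle point this ring is a chair.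

The forecaster reasoned that a carbonyl group would be much more stable than a thiocarbonyl group. It concluded that the exchange of bonds should be strongly favourable. The forecaster thought that the heteroatoms and the long and weak carbon-sulfur partial bond would loosen the transition state. The barrier should therefore lie somewhat below that of a purely hydrocarbon rearrangement.

How high the barrier stands needs a calculated energy. The level is ωB97M-V/def2-TZVP//B3LYP-D3(BJ)/def2-SVP in the gas phase and the energies are given in electronic energy, unless something else is named; a barrier is counted from the reactant at its lowest located minimum. For the saddle point the calculation gives a 30.1 kcal/mol barrier in electronic energy above the reactant at its lowest located minimum at ωB97M-V/def2-TZVP//B3LYP-D3(BJ)/def2-SVP in the gas phase. The blind forecast of 25.0 kcal/mol for the barrier in electronic energy above the reactant at its lowest located minimum at ωB97M-V/def2-TZVP//B3LYP-D3(BJ)/def2-SVP in the gas phase was 5.1 kcal/mol too low.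

The same saddle point can be counted from a second starting point. From that zero the calculation reports a 27.4 kcal/mol barrier in electronic energy above the minimum at the reactant end of the path at ωB97M-V/def2-TZVP//B3LYP-D3(BJ)/def2-SVP in the gas phase.

Now the level of theory, on unchanged geometries. The barrier in electronic energy above the reactant at its lowest located minimum in the gas phase, always with the saddle point and the minima on both sides as optimised at B3LYP-D3(BJ)/def2-SVP, comes to 24.6 kcal/mol at B3LYP-D3(BJ)/def2-SVP, 31.4 kcal/mol at M06-2X/def2-TZVP, 27.4 kcal/mol at PBE0-D3(BJ)/def2-TZVP and 30.1 kcal/mol at ωB97M-V/def2-TZVP. Taking the geometry's own level as reference, in electronic energy in the gas phase, the change from B3LYP-D3(BJ)/def2-SVP to M06-2X/def2-TZVP//B3LYP-D3(BJ)/def2-SVP raises the barrier, counted from the reactant at its lowest located minimum, by 6.8 kcal/mol. Likewise, in electronic energy in the gas phase, the change from B3LYP-D3(BJ)/def2-SVP to PBE0-D3(BJ)/def2-TZVP//B3LYP-D3(BJ)/def2-SVP raises the barrier, counted from the reactant at its lowest located minimum, by 2.8 kcal/mol.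

What remains is where the step ends up. The step has a reaction energy in electronic energy between the separate, relaxed molecules of the two sides at ωB97M-V/def2-TZVP//B3LYP-D3(BJ)/def2-SVP in the gas phase that comes to -15.5 kcal/mol. The blind forecast of -16.0 kcal/mol for the reaction energy in electronic energy between the separate, relaxed molecules of the two sides at ωB97M-V/def2-TZVP//B3LYP-D3(BJ)/def2-SVP in the gas phase was 0.5 kcal/mol too low, which counts as a hit. The path has a reaction energy in electronic energy between the minima at the two ends of the path at ωB97M-V/def2-TZVP//B3LYP-D3(BJ)/def2-SVP in the gas phase that comes to -14.4 kcal/mol. The same path has a reaction energy in electronic energy between the minima at the two ends of the path at B3LYP-D3(BJ)/def2-SVP in the gas phase that comes to -13.2 kcal/mol.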